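In `CC(C)O[CH:3]1[CH:7]=[CH:2][CH:5]=[CH:9]1` a five-membered carbon ring holds two double bonds and one saturated carbon, C3. That carbon bears the isopropoxy group through its oxygen, and it also bears the hydrogen H3. Its ring neighbours are C7 on one side and C9 on the other. In the step `CC(C)O[C@H:3]1[CH:7]=[CH:2][CH:5]=[CH:9]1>>CC(C)O[C:3]1=[CH:7][CH:2]=[CH:5][CH2:9]1` the bond H3-C3 breaks and the bond H3-C9 forms. The bond C3-C7 rises to a double bond and C7-C2 drops to a single bond. Likewise C2-C5 rises to a double bond and C5-C9 drops to a single bond. In the product `CC(C)O[C:3]1=[CH:7][CH:2]=[CH:5][CH2:9]1` the oxygen therefore stands on a double-bond carbon, and C9 is the saturated ring atom.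

From the structures alone, the forecaster reasoned that the hydrogen only needs to slide between adjacent carbons of a ring that keeps both ends close. It thought that the lone pair on oxygen could donate toward the carbon that gives up the hydrogen, and that this should weaken the bond to H3. The barrier was therefore expected to lie somewhat under that of the ring without a substituent. For the reaction energy, the forecaster argued that the oxygen would interact only weakly with the diene in the reactant. In the product the lone pair should delocalise into the diene, so the product was expected to be the more stable isomer.

A height needs a convention: energies are given in electronic energy at ωB97M-V/def2-TZVP//B3LYP-D3(BJ)/def2-SVP in the gas phase, unless something else is named, and a barrier is counted from the reactant at its lowest located minimum. For the saddle point of the hydrogen shift the calculation gives a 21.9 kcal/mol barrier in electronic energy above the reactant at its lowest located minimum at ωB97M-V/def2-TZVP//B3LYP-D3(BJ)/def2-SVP in the gas phase. On this height, the blind forecast of 23.0 kcal/mol for the barrier in electronic energy above the reactant at its lowest located minimum at ωB97M-V/def2-TZVP//B3LYP-D3(BJ)/def2-SVP in the gas phase lies 1.1 kcal/mol over the calculated value and counts as a hit. The balance between the two isomers is a reaction energy in electronic energy between the separate, relaxed molecules of the two sides at ωB97M-V/def2-TZVP//B3LYP-D3(BJ)/def2-SVP in the gas phase that comes to -10.8 kcal/mol. The blind forecast of -5.0 kcal/mol for the reaction energy in electronic energy between the separate, relaxed molecules of the two sides at ωB97M-V/def2-TZVP//B3LYP-D3(BJ)/def2-SVP in the gas phase lies 5.8 kcal/mol over the calculated value.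

The starting point of the count comes next. Following the path back from the saddle point leads to a 21.9 kcal/mol barrier in electronic energy above the minimum at the reactant end of the path at ωB97M-V/def2-TZVP//B3LYP-D3(BJ)/def2-SVP in the gas phase.

The level of theory is varied next, and keeping the structures of the saddle point and of the minima on both sides as B3LYP-D3(BJ)/def2-SVP gave them, the barrier in electronic energy above the reactant at its lowest located minimum in the gas phase is 20.8 kcal/mol at B3LYP-D3(BJ)/def2-SVP, 22.6 kcal/mol at B3LYP-D3(BJ)/def2-TZVP, 21.9 kcal/mol at M06-2X/6-31G(d), 22.0 kcal/mol at ωB97X-D/6-311+G(d,p) and 21.9 kcal/mol at ωB97M-V/def2-TZVP. Against the level of the geometries, in electronic energy in the gas phase, the change from B3LYP-D3(BJ)/def2-SVP to B3LYP-D3(BJ)/def2-TZVP//B3LYP-D3(BJ)/def2-SVP raises the barrier, counted from the reactant at its lowest located minimum, by 1.8 kcal/mol. With another functional, in electronic energy in the gas phase, the change from B3LYP-D3(BJ)/def2-SVP to M06-2X/6-31G(d)//B3LYP-D3(BJ)/def2-SVP raises the barrier, counted from the reactant at its lowest located minimum, by 1.1 kcal/mol. For the remaining comparison, in electronic energy in the gas phase, the change from B3LYP-D3(BJ)/def2-SVP to ωB97X-D/6-311+G(d,p)//B3LYP-D3(BJ)/def2-SVP raises the barrier, counted from the reactant at its lowest located minimum, by 1.2 kcal/mol.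

The medium is the final variable. For toluene, going from the gas phase to a conductor-like polarizable continuum model of toluene at B3LYP-D3(BJ)/def2-SVP, in electronic energy, moves the barrier, counted from the reactant at its lowest located minimum, by 0.1 kcal/mol, which counts as about the same, and going from the gas phase to the SMD (solvation model based on density) continuum model of toluene at B3LYP-D3(BJ)/def2-SVP, in electronic energy, moves the barrier, counted from the reactant at its lowest located minimum, by 0.5 kcal/mol, which counts as about the same. For acetonitrile, going from the gas phase to a conductor-like polarizable continuum model of acetonitrile at B3LYP-D3(BJ)/def2-SVP, in electronic energy, moves the barrier, counted from the reactant at its lowest located minimum, by 0.1 kcal/mol, which counts as about the same, and going from the gas phase to the SMD (solvation model based on density) continuum model of acetonitrile at B3LYP-D3(BJ)/def2-SVP, in electronic energy, moves the barrier, counted from the reactant at its lowest located minimum, by 0.8 kcal/mol, which counts as about the same.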